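Problem as set: take the step `[NH:2]=[CH2:3].C[CH2:8][C:1](C)(C)[NH2:9]>>C[C:1](C)=[NH:9].C[CH2:8][CH2:3][NH2:2]`. How high is the barrier, and what is the reaction energy? Give both in the following convention. The RGD1 data set gives the saddle point and the energies: electronic energies at B3LYP-D3/TZVP in the gas phase, each side as the set optimised it, each molecule on its own. Ours, on the set's geometries, are the bond orders (Wiberg, IAO basis) and the IAO charges, at B3LYP-D3(BJ)/def2-SVP. The set assigned the saddle point to this reaction with a trained classifier, and it reports no path followed from it at a DFT level.

Solution. Read the structures side by side. The reactants are the imine `[CH2:3]=[NH:2]` and the amine `C[CH2:8][C:1](C)(C)[NH2:9]`. The products are `C[C:1](C)=[NH:9]` and `C[CH2:8][CH2:3][NH2:2]`. C3-C8 forms and N2-H9 forms. C8-C1 breaks and H9-N9 breaks. C1-N9 rises to a double bond, and C3-N2 drops to a single bond. The reacting atoms C1, C8, C3, N2, H9 and N9 make a ring of six atoms at the transition state.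

What would one expect without a computer? The forecaster reasoned that C8 is a saturated alkyl carbon with no pi system to help it swap one sigma bond for another. It reasoned that breaking a plain carbon-carbon sigma bond like this is costly, so the barrier should be very high. The forecaster thought the two methyl groups on C1 and a basic N2 would take a little off. It expected the heavy-atom transfer to shape the transition state, with C8-C1 strongly stretched. The forecaster judged proton transfer between two nitrogens to be intrinsically easy, so H9 should be partly transferred.

Now the height of the saddle point: the calculation gives a 63.5 kcal/mol barrier above the separate reactants. On that energy, the blind forecast of 80.0 kcal/mol for the barrier was 16.5 kcal/mol too high. Between the two sides there is a -7.9 kcal/mol reaction energy. For the way back this means a 71.4 kcal/mol reverse barrier above the separate products.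

Next, the geometry of the ring, which has C3-C8 at 2.32 Å and N2-H9 at 1.56 Å and C8-C1 at 2.65 Å and H9-N9 at 1.10 Å at the transition state. For the breaking carbon-carbon bond: the forecast of 2.20 Å for C8-C1 was 0.45 Å too short. The forecast of 1.25 Å for H9-N9 was 0.15 Å too long, which counts as a hit. In bond-order terms, C8-C1 stands at 70% of its change in bond order, and H9-N9 stands at 29% of its change in bond order. C8-C1 is further along than H9-N9 at the transition state.

Answer: a barrier of 63.5 kcal/mol above the separate reactants at B3LYP-D3/TZVP; a reaction energy of -7.9 kcal/mol at B3LYP-D3/TZVP. A second calculation, at the more reliable ωB97M-V/def2-TZVP//B3LYP-D3(BJ)/def2-SVP and with each molecule at its lowest located minimum, gives this step a forward barrier of 73.5 kcal/mol.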